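Bonds to make and break in `[CH:3]#[N+:5][NH-:9].C[C:7]([N+](=O)[O-])=[CH2:1]>>C[C@:7]1([N+](=O)[O-])[CH:3]=[N:5][NH:9][CH2:1]1`: C3-C7 and N9-C1 form, and nothing breaks outright. The rest of the bookkeeping sits in the old multiple bonds: C3-N5 goes from a triple to a double bond, and C7-C1 drops to a single bond. N5-N9 is a single line on both sides of the drawing.

Three-atom partner: the chain runs C3, N5, N9. C3 carries one hydrogen and is triple-bonded to N5, N5 bears a formal plus charge, and N9 carries one hydrogen and a formal minus charge. Other partner: an alkene, with C1 as a methylene end, double-bonded to C7, and C7 carrying a methyl group and a nitro group.

Each new bond joins an end of the chain to an end of the double bond. The drawing fixes which goes where: C3 is attached to the substituted carbon C7, and N9 to the methylene end C1. Neighbour count: C7 has three in the reactant, the methyl carbon, the nitro nitrogen and C1, and C3 makes a fourth, so C7 is drawn as a stereocentre in the product. C3 has a hydrogen and N5, then C7 as well. N9 has N5 and a hydrogen, then C1 as well.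

No hydrogen moves anywhere in this step. The formal charges on N5 and N9 are gone in the product, while the nitro group carries its formal charges on both sides. Walk round the drawn product: C7, C3, N5, N9, C1 and back to C7, a five-membered ring of three carbons and two nitrogens, with its one ring double bond between C3 and N5.

At the saddle point the reacting atoms form a ring of five atoms.

Each number in a solvent rests on single points at the gas-phase geometries, in electronic energy at B3LYP-D3(BJ)/def2-SVP, and is set against the gas phase; the barrier is counted from the complex of the two partners; up to 0.5 kcal/mol counts as about the same. The calculation finds a barrier of 9.5 kcal/mol in the gas phase. None of the bonds that change touches the methyl group on C7. With the conductor-like model, acetonitrile lowers the barrier by 1.8 kcal/mol; toluene lowers it by 1.0 kcal/mol. With SMD, acetonitrile lowers the barrier by 2.0 kcal/mol; toluene lowers it by 1.2 kcal/mol. Which of the two continuum models is used, the conductor-like one or SMD, moves the barrier by no more than 0.5 kcal/mol for either solvent. The charges are IAO charges. The labelled atoms are C3, N5 and N9 of the three-atom chain and C1 and C7 of the alkene; at them C3-C7 and N9-C1 form, C3-N5 goes from a triple to a double bond, and C7-C1 drops to a single bond. The labelled atoms bear 0.30 e less charge, whatever its sign, at the transition state than at the reactant end of the path. Of every 100 steps computed alike whose labelled atoms bear over 0.10 e less charge, signs aside, at the transition state, acetonitrile in the conductor-like model lowers the barrier in 31, leaves it about the same in 35 and raises it in 34: this step is one of the 31 with the lower barrier; in SMD acetonitrile lowers this step's barrier.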